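What could the forecaster see, and what was hidden from it? It saw the drawn structures, the list of bonds that change, and the method; every number of the calculation was hidden. The reactant is `C[C:3](=[O:5])[C:8](O)(O)[C:4](=O)O` and the product is `C[C:3]([O:5][C:4](=O)O)=[C:8](O)O`. In the reactant the carboxyl carbon C4 is bonded to C8, which also bears two hydroxyl groups, and C3 is a ketone carbon with O5 as its oxygen. In the product C4 is bonded to O5. So C4-O5 forms and C8-C4 breaks. C8-C3 rises to a double bond, and C3-O5 drops to a single bond. The reacting atoms C3, O5, C4 and C8 make a ring of four atoms at the saddle point.

What did the forecaster make of this? The forecaster pictured C4 as a bridge between the oxygen that takes it up and the carbon that gives it up. It reasoned that an acyl-type carbon should shift in such a four-centre arrangement with some ease, since its own carbonyl oxygen could accept charge. The forecaster judged the small ring to be costly and the two exchanged bonds to be strong, so it expected a high barrier. The forecaster thought that the product should lie somewhat above the reactant. It reasoned that the bond changes would be evenly shared, so it guessed a central transition state. The forecaster expected the forming and the breaking bond to have about the same length there.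

What has to be known first? The geometry of the four-membered ring. The calculation gives 1.56 Å for C4-O5 and 1.97 Å for C8-C4 at the transition state.

How much bonding stands behind these lengths? A definition is needed here: the charges are IAO charges and the bond orders are of Wiberg's kind, in the IAO basis, at B3LYP-D3(BJ)/def2-SVP on the data set's geometries. The calculation gives a C4-O5 bond order of 0.68 at the transition state and a C8-C4 bond order of 0.40. For the two bonds that change only in order it gives a C8-C3 bond order of 1.19 and a C3-O5 bond order of 1.29. On how far each of the two exchanged bonds has come: C4-O5 has made 67% of its change in bond order, and C8-C4 has made 56% of its change in bond order. On the average, the two forming and breaking bonds have made 61% of their change in bond order on average. The calculation also gives a synchronicity of 0.91 at the transition state.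

Where does the charge sit in the ring? The calculation assigns a charge of 0.56 e on C4 at the transition state, a charge of 0.26 e on C8 and a charge of -0.32 e on O5.

How high is the saddle point? A convention comes before the answer: energies are given in electronic energy at B3LYP-D3/TZVP in the gas phase, unless something else is named, and a barrier is counted from the reactant as the data set optimised it on its own. The energies are the RGD1 data set's own, at B3LYP-D3/TZVP; the set assigned the saddle point to this reaction with a trained classifier and reports no path followed from it at a DFT level; bond orders and charges are ours, at B3LYP-D3(BJ)/def2-SVP on the data set's geometries. The calculation gives a barrier of 65.4 kcal/mol in electronic energy at B3LYP-D3/TZVP in the gas phase (above the reactant as the data set optimised it on its own). Where does the product stand? The calculation gives a reaction energy of 7.9 kcal/mol in electronic energy at B3LYP-D3/TZVP in the gas phase (between the molecules of the two sides, each as the data set optimised it on its own). For the way back it gives a reverse barrier of 57.5 kcal/mol in electronic energy at B3LYP-D3/TZVP in the gas phase (above the product as the data set optimised it on its own).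

Now the verdicts, item by item. On the height: the blind forecast of 45.0 kcal/mol for the barrier in electronic energy at B3LYP-D3/TZVP in the gas phase (above the reactant as the data set optimised it on its own) came out 20.4 kcal/mol too low. On the forming bond: the blind forecast of 1.90 Å for C4-O5 at the transition state came out 0.34 Å too long. On the breaking bond: the forecast of 2.00 Å for C8-C4 came out 0.03 Å too long, which counts as a hit. On the look of the saddle point: the blind forecast that the transition state would be central does not hold: this is a late transition state.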